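`C/[C:5](O)=[C:6](\N)[C:3](O)=[O:7]`

To see which bonds have to be made and broken among C3, C5, C6 and O7, start from the drawing: `C/[C:5](O)=[C:6](\N)[C:3](O)=[O:7]>>C[C:5]1(O)[O:7][C:3](O)=[C:6]1N`. A carbon-oxygen bond forms, a carbon-carbon single bond becomes a double bond, a carbon-carbon double bond becomes a single bond and a carbon-oxygen double bond becomes a single bond: this pattern the step shares with the other members of its class, steps that start from one molecule, all from a public data set, all recomputed alike. The sorting looks at the changing bonds and at which of them share an atom, at nothing beyond in the molecule; the members hold up to 9 non-hydrogen atoms. The starting molecule is an open chain of four carbons, with a methyl group on C5, a double bond from C5 to C6, and C3 as the carbon of a carboxylic acid on C6. C5 also carries a hydroxyl group, C6 an amino group, and C3 a hydroxyl group beside its carbonyl oxygen, O7. The one bond made outright is C5-O7, between the acid's carbonyl oxygen and the hydroxyl-bearing alkene carbon. C5-C6 drops to a single bond, C3-C6 rises to a double bond, and C3-O7 drops to a single bond. At the saddle point the reacting atoms form a ring of four atoms. The product is a four-membered ring with O7 as its one oxygen, where C5 bears the methyl and hydroxyl groups, C3 a hydroxyl group and C6 the amino group. Geometries from B3LYP-D3(BJ)/def2-SVP; on them electronic energies in the gas phase, barriers from the minimum at the reactant end of the path. From M06-2X/def2-TZVP to ωB97M-V/def2-TZVP this step's barrier goes from 57.9 kcal/mol to 55.3 kcal/mol: by -2.6 kcal/mol. In its class, 123 steps computed alike, the same change comes to -2.5 kcal/mol in the median and to between -3.0 kcal/mol and -2.0 kcal/mol in eight of ten: this step lies inside that span. What carries over to a next step computed alike is the barrier at M06-2X/def2-TZVP plus the class's median, with an allowance of 0.5 kcal/mol, as an estimate of the barrier at ωB97M-V/def2-TZVP: of the steps counted, eight of ten or more bear that out. With nothing added this step's barriers at M06-2X/def2-TZVP and at ωB97M-V/def2-TZVP lie 2.6 kcal/mol apart; adding the median gives 55.4 kcal/mol and leaves 0.1 kcal/mol: within the allowance. This step belongs to the 123 steps counted.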